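What has to happen to the bonds in `CC(C)/[CH:1]=[CH:7]/[CH:9]=[CH:4]\[CH:2]=[C:8]=O>>CC(C)[C@@H:1]1[CH:7]=[CH:9][CH:4]=[CH:2][C:8]1=O`, and how high is the barrier on the way there?

Start with the one bond that has to be made: C8-C1 forms. No bond has to be broken outright. Every atom keeps the neighbours it had, and the chain gains a link between its two ends. The remaining changes are changes of order, and there are five of them. Let us walk along the chain to find them.

Read the reactant from the isopropyl end. C1 carries the isopropyl group and one hydrogen, and it is double-bonded to C7. C7 is singly bonded to C9, C9 is double-bonded to C4, C4 is singly bonded to C2, and C2 is double-bonded to C8. C8 also carries a double bond to oxygen, so C2, C8 and the oxygen make up a ketene end. The double bond between C9 and C4 is drawn cis, with C7 and C2 on the same side of it, and the one between C1 and C7 is drawn trans.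

Now read the product along the same atoms. The ring holds six carbons: C1, C7, C9, C4, C2 and C8. C1 is now a saturated ring carbon and a stereocentre, bearing the isopropyl group, one hydrogen, C7 and C8. C7-C1 drops to a single bond. C9-C7 rises to a double bond. C4-C9 drops to a single bond. C2-C4 rises to a double bond. C8-C2 drops to a single bond. C8 keeps its double bond to oxygen and is the carbonyl carbon of a ring ketone. All these changes belong to the same step.

So how high is the barrier to this closure?

Each number in a solvent rests on single points at the gas-phase geometries, in electronic energy at B3LYP-D3(BJ)/def2-SVP, and is set against the gas phase; the barrier is counted from the minimum at the reactant end of the path; up to 0.5 kcal/mol counts as about the same. For the ring closure, the calculation finds a barrier of 5.9 kcal/mol in the gas phase. With the conductor-like model, acetonitrile lowers the barrier by 0.3 kcal/mol; toluene lowers it by 0.2 kcal/mol: both count as about the same as in the gas phase. With SMD, acetonitrile lowers the barrier by 0.2 kcal/mol; toluene lowers it by 0.1 kcal/mol: both count as about the same as in the gas phase. Which of the two continuum models is used, the conductor-like one or SMD, moves the barrier by no more than 0.5 kcal/mol for either solvent. By charge is meant the IAO charge. The labelled atoms are the carbons C1, C7, C9, C4, C2 and C8, from the isopropyl-bearing end to the ketene carbon: C8-C1 forms between the two ends, C9-C7 and C2-C4 each rise to a double bond, and C7-C1, C4-C9 and C8-C2 each drop to a single bond. The labelled atoms bear 0.15 e less charge, whatever its sign, at the transition state than at the reactant end of the path. Of every 100 steps computed alike whose labelled atoms bear over 0.10 e less charge, signs aside, at the transition state, acetonitrile in the conductor-like model lowers the barrier in 31, leaves it about the same in 36 and raises it in 33: this step is one of the 36 with about the same barrier; in SMD acetonitrile leaves this step's barrier about the same.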